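Start with what hangs on the reacting atoms in `[H]/N=[C:4](\N[C:8](C)=[O:5])[C:7](C)=O`. C4 is the imine carbon: it carries the double bond to the nitrogen with its lone hydrogen, a single bond to the amide nitrogen, and a single bond to C7. C7 is the carbonyl carbon of an acetyl group, with a methyl group and its own oxygen. On the other side of the amide nitrogen sits C8, the carbonyl carbon of the acetamido group, with a methyl group and the oxygen O5. The product is `[H]/N=[C:4]1\N[C@:8]1(C)[O:5][C:7](C)=O`. In it C4, the amide nitrogen and C8 make up a ring of three atoms, and the acetyl group now hangs on O5 as an ester. Read as bond changes, C4-C8 forms and C7-O5 forms, C4-C7 breaks, and C8-O5 drops to a single bond. The atoms C4, C8, O5 and C7 are the four that have to come round into a ring at the saddle point.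

A forecaster who saw only these structures reasoned as follows. It reasoned that the small-ring product should lie high in energy, so the transition state should look like the product and come late. The forecaster pictured C4 adding to C8 and pushing electron density onto O5, which would then attack C7. The forecaster argued that an acetyl group would not leave a carbon centre on its own, so C7-O5 should change before C4-C7 lets go. From that it expected a path in two stages through a single saddle point: ring closure and oxygen attack, then the carbon-carbon cleavage. The forecaster thought that the barrier should be large for a four-centre acyl shift that also builds a small ring and upsets the amide group.

Now to the computed path, walked from the reactant end. For the conventions, what follows is electronic energy at B3LYP-D3(BJ)/def2-SVP in the gas phase wherever nothing else is named, with each barrier counted from the minimum at the reactant end of the path. On the bonding measures, the charges are IAO charges and the bond orders are of Wiberg's kind, in the IAO basis.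

The place to look at is the top of the path, where all three forming or breaking bonds of the four-atom ring can be inspected side by side: 48% into the stretch of the path in which the bonds change, the electronic energy at B3LYP-D3(BJ)/def2-SVP in the gas phase stands at 93.7 kcal/mol above the minimum at the reactant end of the path; C4-C8 is 1.76 Å long (bond order 0.45), C7-O5 is 1.80 Å long (0.39), C4-C7 is 2.08 Å long (0.30). The climb to that point is a barrier of 93.7 kcal/mol in electronic energy above the minimum at the reactant end of the path at B3LYP-D3(BJ)/def2-SVP in the gas phase. A single-point energy on the same geometry yields a barrier of 92.1 kcal/mol in electronic energy above the minimum at the reactant end of the path at ωB97M-V/def2-TZVP//B3LYP-D3(BJ)/def2-SVP in the gas phase. The blind forecast of 49.0 kcal/mol for the barrier in electronic energy above the minimum at the reactant end of the path at B3LYP-D3(BJ)/def2-SVP in the gas phase came out 44.7 kcal/mol too low.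

With the lengths and bond orders at the top in hand, the location of the saddle point can be settled. On that matter, the blind forecast that the transition state would be late does not hold: judged by how far the bond changes have come, the transition state is central.

Next, look further toward the product end and check what is left of the old link between C4 and the acetyl carbon, and how the ring bond and the ester bond stand: 74% into the stretch of the path in which the bonds change, the electronic energy at B3LYP-D3(BJ)/def2-SVP in the gas phase stands at 70.2 kcal/mol above the minimum at the reactant end of the path; C4-C8 is 1.57 Å long (bond order 0.83), C7-O5 is 1.56 Å long (0.75), C4-C7 is 2.32 Å long (0.05).

What remains is the way the bond changes are spread over the path. As for the number of phases, the blind forecast that the path would run in two stages does not hold: along the path the bonds change in one stage. Concerning the sequence of the ester bond and the carbon-carbon bond, the forecast that C7-O5 would change before C4-C7 along the path has the numbers leaning against it: they put the breaking of C4-C7 ahead, though not by enough on every measure for a firm call.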